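How can one saddle point have several barriers, and which number should I quote for this step?

The bonds to be made and broken stand in `CS(=O)(=O)[C-:4]([N+:3](C)=[CH2:6])[C:2](C)=[O:9]>>CS(=O)(=O)[C:4]1=[C:2](C)[O:9][CH2:6][N:3]1C`. C6-O9 forms and closes the ring. No bond breaks outright. N3-C6 drops to a single bond, C2-O9 drops to a single bond, and C4-C2 rises to a double bond. The reactant has formal charges, minus on C4 and plus on N3. The product, `CC1=C(S(C)(=O)=O)N(C)CO1`, is neutral and holds a five-membered ring.

As drawn, from left to right, this step is a ring closure of an acyl azomethine ylide to a 4-oxazoline.

So what is open? How high does the saddle point stand over the reactant? Does that height move when the kind of energy changes? And from where is it counted?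

Let us fix the convention: unless the sentence names something else, read every energy as electronic energy at ωB97M-V/def2-TZVP on geometries from B3LYP-D3(BJ)/def2-SVP in the gas phase and every barrier as measured from the reactant at its lowest located minimum. Bare electronic energy is where we begin, and here the step has a barrier of 1.3 kcal/mol at ωB97M-V/def2-TZVP//B3LYP-D3(BJ)/def2-SVP in the gas phase, in electronic energy, above the reactant at its lowest located minimum. Next comes zero-point energy, with a barrier of 1.3 kcal/mol at ωB97M-V/def2-TZVP//B3LYP-D3(BJ)/def2-SVP in the gas phase, in electronic energy with zero-point energy, above the reactant at its lowest located minimum. Enthalpy brings a barrier of 0.9 kcal/mol at ωB97M-V/def2-TZVP//B3LYP-D3(BJ)/def2-SVP in the gas phase, in enthalpy, above the reactant at its lowest located minimum. Now take free energy, where the calculation has a barrier of 1.5 kcal/mol at ωB97M-V/def2-TZVP//B3LYP-D3(BJ)/def2-SVP in the gas phase, in free energy (harmonic, 1 atm), above the reactant at its lowest located minimum. The treatment of low modes is the next thing to vary, and the saddle point then stands at a barrier of 1.6 kcal/mol at ωB97M-V/def2-TZVP//B3LYP-D3(BJ)/def2-SVP in the gas phase, in free energy (low modes after Grimme, 1 atm), above the reactant at its lowest located minimum.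

The standard state of a free energy for a dissolved species is the reference concentration at which that species is counted. On that concentration scale the step shows a barrier of 1.5 kcal/mol at ωB97M-V/def2-TZVP//B3LYP-D3(BJ)/def2-SVP in the gas phase, in free energy (harmonic, 1 M), above the reactant at its lowest located minimum and a barrier of 1.6 kcal/mol at ωB97M-V/def2-TZVP//B3LYP-D3(BJ)/def2-SVP in the gas phase, in free energy (low modes after Grimme, 1 M), above the reactant at its lowest located minimum.

Where does the count begin? The path's own end offers a starting point, with a barrier of 1.3 kcal/mol at ωB97M-V/def2-TZVP//B3LYP-D3(BJ)/def2-SVP in the gas phase, in electronic energy, above the minimum at the reactant end of the path.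

Where does the step lead? The path ends with a -18.0 kcal/mol reaction energy at ωB97M-V/def2-TZVP//B3LYP-D3(BJ)/def2-SVP in the gas phase, in electronic energy, between the minima at the two ends of the path. The same path carries a -12.3 kcal/mol reaction energy at B3LYP-D3(BJ)/def2-SVP in the gas phase, in electronic energy, between the minima at the two ends of the path.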